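`O=[C:4]1[O:9][C@H:8]2[CH:11]=[CH:6][C@:7]1(Cl)[C:2](c1cccs1)=[CH:3]2>>O=[C:4]=[O:9].Cl[c:7]1[cH:6][cH:11][cH:8][cH:3][c:2]1-c1cccs1`

`C[C@:7]12[CH:6]=[CH:11][C@H:8]([O:9][C:4]1=O)[CH:3]=[C:2]2c1cccs1>>C[c:7]1[cH:6][cH:11][cH:8][cH:3][c:2]1-c1cccs1.O=[C:4]=[O:9]`

Taken from left to right as drawn, the one reaction is a retro-Diels-Alder loss of carbon dioxide from the bicyclic adduct of a 2-pyrone and an alkyne and so is the other.

The chloro member and the methyl member have one bicyclic skeleton in common on the left-hand side: the bridgehead carbons C7 and C8 are linked by three bridges, one through the carbonyl carbon C4 and O9, one through C6 and C11, and one through C2 and C3, and C2 bears a thienyl group. The right-hand side of each reaction holds two separate molecules: carbon dioxide, made up of C4, O9 and the carbonyl oxygen, and a benzene ring built from C7, C6, C11, C8, C3 and C2. Two bonds of the left-hand side are gone on the right: C7-C4 breaks and C8-O9 breaks. No pair of atoms becomes newly connected. O9-C4 rises to a double bond. C7-C6, C7-C2, C11-C8 and C8-C3, drawn single on the left, gain double-bond character in the benzene ring; C6-C11 and C2-C3, drawn double on the left, are bonds of that ring on the right. The one group that is changed stands on C7: a chlorine atom in the chloro member, a methyl group in the methyl member. On the left-hand side it sits directly on an atom whose bond breaks, the bridgehead that holds C4. On the right-hand side it remains on C7, now a carbon of the benzene ring, between C2 and C6 and opposite C8.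

Lower means further towards the negative; at 1.0 kcal/mol or less apart, two reaction energies are too close to call; structures are not part of the comparison: reactants and products are the gas-phase ones in both media; one definition serves both members: right-hand side less left-hand side, taken between the separate, relaxed molecules of the two sides; neither the kind of energy nor the level changes: each number is an electronic reaction energy at B3LYP-D3(BJ)/def2-SVP.

In the gas phase the chloro member shows a reaction energy of -51.2 kcal/mol, the methyl member one of -46.9 kcal/mol: the chloro member is lower in reaction energy by 4.3 kcal/mol.

For the reaction energy in a conductor-like polarizable continuum model of toluene the calculation returns -49.5 kcal/mol for the chloro member and -45.3 kcal/mol for the methyl member; the two differ by 4.2 kcal/mol, with the chloro member the lower.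

The difference, the methyl member's reaction energy less the chloro member's, is what a formal exchange would cost or give: the methyl member's reaction forwards together with the chloro member's backwards.

From the gas phase to the conductor-like model of toluene, +1.7 kcal/mol is the shift of the chloro member's reaction energy and +1.6 kcal/mol that of the methyl member's; the difference between the two changes by 0.1 kcal/mol, from +4.3 kcal/mol to +4.2 kcal/mol.

From 245 reactions of this class 326 pairs were formed and counted: by size, reaction energies shift by 1.6 kcal/mol in the median and differences change by 0.1 kcal/mol; eight in ten differences change by no more than 0.3 kcal/mol; ranking is possible in the gas phase for 247 pairs: in the conductor-like model of toluene the ranking comes out the same in 239, opposite in none, too close to call in 8; that count includes this pair.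

On a further pair from this class, the difference in the gas phase is kept as the estimate in the conductor-like model of toluene, with 0.3 kcal/mol either way covering eight cases out of ten; of the 247 ranked pairs the ranking survives in 239; the 0.1 kcal/mol of a difference compares with 1.6 kcal/mol for a reaction energy on its own: at least double; the counts compare one setting with the other and give no verdict on the continuum model.

The rule, applied to this pair, misses by 0.1 kcal/mol, within the 0.3 kcal/mol allowed; in the gas phase as in the conductor-like model of toluene, the lower reaction energy belongs to the chloro member.

How often such an estimate holds was counted on some computed cases of the class; for further cases it may hold less often.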